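Which bonds have to be made and broken in `CCO[C@H:3]1[C:5](=O)[CH:8]=[C:1]1Cl>>CCO/[CH:3]=[C:1](\Cl)[CH:8]=[C:5]=O`, and what is to be allowed for on the barrier of a step of this kind?

The step drawn here, read from left to right, is an electrocyclic ring opening of a cyclobutenone to a vinylketene.

C5-C3 has to break, and it is the one bond that disappears between the two drawn structures; no pair of atoms that stands apart in the reactant becomes bonded in the product. Three other bonds change their order: C5-C8 rises to a double bond, C1-C3 rises to a double bond, and C8-C1 drops to a single bond.

The reactant holds a four-membered ring of C3, C5, C8 and C1. C3 is a saturated ring carbon and the stereocentre of the molecule, drawn with a defined configuration; it bears one hydrogen and an ethoxy group. C5 is the ring's carbonyl carbon, bonded to C3 and C8. C8 bears one hydrogen and is doubly bonded to C1, and C1 bears the chlorine and closes the ring to C3. C8-C1 is the ring bond opposite C5-C3. All four ring atoms carry a changing bond, while the ethoxy group stays on C3 and the chlorine stays on C1.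

The product is an open chain with no ring. New in it are the double bond C1-C3, drawn with a fixed geometry and carrying the ethoxy group and the chlorine at its two ends, and the double bond C5-C8, and C5 now bears two double bonds, one to C8 and one to its oxygen.

Barriers from the reactant at its lowest located minimum, in electronic energy, in the gas phase, on geometries optimised at B3LYP-D3(BJ)/def2-SVP.

This step's barrier reads 19.6 kcal/mol at B3LYP-D3(BJ)/def2-SVP and 23.2 kcal/mol at ωB97M-V/def2-TZVP, a move by +3.6 kcal/mol.

Over 578 steps of the class, computed alike, that change has a median of +3.4 kcal/mol; its middle eight tenths run from +2.4 kcal/mol to +4.4 kcal/mol: this step lies inside that span.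

In eight of ten or more of these steps the class's median, added to the barrier at B3LYP-D3(BJ)/def2-SVP, gave the barrier at ωB97M-V/def2-TZVP to within 1.0 kcal/mol: on a next step of the class computed alike allow for that much.

Tried on this step: 23.0 kcal/mol expected, 23.2 kcal/mol found at ωB97M-V/def2-TZVP: off by 0.2 kcal/mol, inside the allowance.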